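`O=C[C:9](=[CH2:7])[CH2:8][S:4][C:1]#[N:6]>>O=C[C:9]([CH2:7][N:6]=[C:1]=[S:4])=[CH2:8]`

`c1ccc(O[C:9](=[CH2:7])[CH2:8][S:4][C:1]#[N:6])cc1>>c1ccc(O[C:9]([CH2:7][N:6]=[C:1]=[S:4])=[CH2:8])cc1`

Each of the two reactions drawn here, read from left to right, is a [3,3]-sigmatropic rearrangement of an allylic cyanate or thiocyanate to an isocyanate or isothiocyanate.

The single change between the two structures lies on C9: the formyl member carries a formyl group there, and the phenoxy member carries a phenoxy group, joined to C9 through its oxygen. The rest of the two reactants is the same. Each is an allylic thiocyanate, built on the three-carbon unit C7, C9 and C8. C7 is a terminal methylene, double-bonded to C9; C8 is a methylene joined by a single bond to S4. S4 bears the cyano group, in which C1 is triple-bonded to N6. In both reactions the bond N6-C7 forms and the bond S4-C8 breaks. At the transition state the reacting atoms form a ring of six atoms. C8-C9 rises to a double bond and C9-C7 drops to a single bond. C1-S4 rises to a double bond, and N6-C1 drops to a double bond. The changed group stands on C9, an atom of that ring which belongs to neither N6-C7 nor S4-C8; C9 is next to C7 and to C8, the carbon atoms of those two bonds. The products are allylic isothiocyanates, in which N6 is bonded to C7, and C8 is a terminal methylene double-bonded to C9, which still bears the formyl or the phenoxy group.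

Gaps of 1.0 kcal/mol or less are left uncalled; the level and the medium stay the same throughout: B3LYP-D3(BJ)/def2-SVP, in the gas phase; no structure is optimised anew for the other kind of energy: geometries and harmonic frequencies are those of B3LYP-D3(BJ)/def2-SVP; both members' barriers are counted from the reactant at its lowest located minimum; 298.15 K and 1 atm, ideal gas, are the conditions of the free energies.

In electronic energy, the formyl member has a barrier of 20.1 kcal/mol and the phenoxy member one of 21.4 kcal/mol; between the two lies a gap of 1.3 kcal/mol, the formyl member being the lower.

The barriers in free energy are 20.7 kcal/mol for the formyl member and 21.4 kcal/mol for the phenoxy member; the gap, 0.7 kcal/mol, is too close to call.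

The change from electronic energy to free energy moves the formyl member's barrier by +0.6 kcal/mol and the phenoxy member's by 0.0 kcal/mol; the gap, the phenoxy member's barrier less the formyl member's, goes from +1.3 kcal/mol to +0.7 kcal/mol: a move of 0.6 kcal/mol.

With 206 pairs of 148 reactions of this class counted, a gap moves by 0.4 kcal/mol in the median where a barrier moves by 0.6 kcal/mol (sizes alone), and by 1.1 kcal/mol or less in eight pairs of ten; 141 of the pairs have a gap that is called in electronic energy: in free energy the order is kept in 125 of these, turned round in none and too close to call in 16; the count takes in this pair too.

Should a further pair of this class come up, the gap in free energy is usually found within 1.1 kcal/mol of the gap in electronic energy; a single barrier moves further, though by less than twice as much: 0.6 kcal/mol in the median against 0.4 kcal/mol; the 1.1 kcal/mol comes from the spread of the gaps' moves and says nothing of the error of the harmonic treatment.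

This pair's gap moves by 0.6 kcal/mol, within the allowance of 1.1 kcal/mol; the pair's order, called in electronic energy, comes too close to call in free energy.

How often such an estimate holds was counted on some computed cases of the class; for further cases it may hold less often.

Outside that comparison, on the same geometries, the more reliable ωB97M-V/def2-TZVP gives electronic barriers of 27.9 kcal/mol for the formyl member and 30.4 kcal/mol for the phenoxy member. In free energy, by the same corrections as above, they become 28.5 kcal/mol for the formyl member and 30.4 kcal/mol for the phenoxy member, so there the formyl member has the lower barrier.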